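Could you show me how far along its path the saddle point of this step lies, and whether the step goes with others of its kind?

Gladly. Here is the reaction as drawn, and the groups on and beside its reacting atoms are the place to begin: `CCC(=O)[C:5]1=[C:1](OC)[CH2:3][N:6]=[N:4][CH2:9]1>>CCC(=O)[C:5]([C:1](OC)=[CH2:3])=[CH2:9].[N:6]#[N:4]`. C5 carries a propanoyl group, a ketone carbonyl with an ethyl chain on it. C1 carries a methoxy group, attached through its oxygen. A double bond joins C1 to C5, and it is the only carbon-carbon double bond of the ring. C3 and C9 are plain methylene carbons, each with two hydrogens and no substituent of its own. C3 stands next to C1, which bears the methoxy group, and C9 stands next to C5, which bears the propanoyl group. N6 and N4 carry no substituents: N6 is bonded to C3, N4 is bonded to C9, and a double bond joins the two nitrogens. Walk round the reactant, `CCC(=O)[C:5]1=[C:1](OC)[CH2:3][N:6]=[N:4][CH2:9]1`, and the six ring members come in this order: C5, C1, C3, N6, N4, C9, and back to C5. On the other side of the arrow stand `C=C(OC)C(=C)C(=O)CC` and `N#N`.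

As drawn, from left to right, this step is a retro-Diels-Alder loss of dinitrogen from a 3,6-dihydropyridazine to a diene.

Now take the changes one bond at a time. C3-N6 breaks. C9-N4 breaks. These two bonds tie the nitrogen pair into the ring, and once they are gone N6 and N4 leave as dinitrogen. N4-N6 rises to a triple bond. C3-C1 rises to a double bond, and C5-C9 rises to a double bond. C1-C5 drops to a single bond. The ring is gone from the products, and the diene is an open chain of four carbons in the order C3, C1, C5, C9. C3 and C9 are its two methylene ends, and the methoxy group on C1 and the propanoyl group on C5 stay where they were, on the two inner carbons. The carbonyl group, the ethyl chain and the methoxy group take part in none of the bonds that change. The two breaking bonds differ as drawn: the carbon of C3-N6 has C1 and its methoxy group beside it, and the carbon of C9-N4 has C5 and its propanoyl group beside it.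

Counted from the minimum at the reactant end of the path, the energies are electronic, at B3LYP-D3(BJ)/def2-SVP in the gas phase; how far a bond has come is measured by the share made of its change in Wiberg bond order from end to end of the path. 10.2 kcal/mol is the barrier, -31.3 kcal/mol the reaction energy. The saddle point has C3-N6 at 2.01 Å (bond order 0.49) and C9-N4 at 1.69 Å (bond order 0.68). 39%: so far, on the mean, the two breaking bonds have come at the saddle point; over 274 steps of the class, computed alike, the median is 38%, and the middle eight tenths run from 35% to 41%: this step lies inside that span. Halved at the median of their reaction energies, -31.5 kcal/mol, these steps show a median of 38% at the saddle points of the more downhill half and of 39% in the other half: within a point of each other: in this class the two halves do not part; this step is of the less downhill half. Three classes computed alike, in the order of their median reaction energies, each with that median and with the median of how far the bonds have come at its saddle points: this step's own class, 274 steps: -31.5 kcal/mol, 38%; 90 steps of the kind a [3,3]-sigmatropic rearrangement of an allylic imidate to an amide (the Overman type): -19.1 kcal/mol, 45%; 44 steps of the kind a loss of carbon dioxide from a 1,3,4-oxathiazol-2-one to a nitrile sulfide: +8.6 kcal/mol, 62%. On a next step of this step's class allow for 3 points to either side of the class's median: eight of ten or more of its steps lie within that. This step's reaction energy is better taken from ωB97M-V/def2-TZVP, which on the same geometries gives -37.8 kcal/mol. At ωB97M-V/def2-TZVP the median reaction energy for this step's class would be about -36 kcal/mol in place of -31.5 kcal/mol. At ωB97M-V/def2-TZVP the median reaction energy for the loss of carbon dioxide from a 1,3,4-oxathiazol-2-one to a nitrile sulfide would be about +18 kcal/mol in place of +8.6 kcal/mol.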